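`CC(C)[C:8]#[N+:1][N-:2]/[C:3](C1CC1)=[N:6]/C`

Notes to self on this ring closure, written to let me rebuild it later from the drawing alone. One bond has to be made, C8-N6, and the drawing has no bond that must be broken. Around it the drawn orders shift: C8-N1 goes from a triple to a double bond, C3-N6 drops to a single bond, and N2-C3 rises to a double bond.

The reaction as drawn: `CC(C)[C:8]#[N+:1][N-:2]/[C:3](C1CC1)=[N:6]/C>>CC(C)[c:8]1[n:6](C)[c:3](C2CC2)[n:2][n:1]1`. As drawn, from left to right, this step is a ring closure of an N-imidoyl nitrile imine to a 4H-1,2,4-triazole.

Walking along the reactant: the isopropyl group stands on C8, and C8 is triply bonded to N1. N1 carries the positive formal charge and is bonded to N2, which carries the negative one. N2 is bonded to C3, C3 bears the cyclopropyl group and a double bond to N6, and N6 bears the methyl group. So the open chain runs C8, N1, N2, C3, N6, and joining its two ends by C8-N6 closes a ring. The ring drawn in the product has five members, three of them nitrogen. In the product the isopropyl group still stands on C8, the cyclopropyl group on C3 and the methyl group on N6, and both formal charges are gone. N1 and N2 stay bonded to each other, and neither gains a new neighbour. The cyclopropyl ring stays intact as drawn.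

Conventions for what comes next: unless the sentence names something else, read every energy as electronic energy at B3LYP-D3(BJ)/def2-SVP in the gas phase and every barrier as measured from the minimum at the reactant end of the path. Also, by bond order is meant the Wiberg bond order in the IAO basis, by charge the IAO charge.

Where does the transition state lie? 11% of the stretch of the path in which the bonds change lies before the transition state. How far has the bond change come at the transition state? Judged by how far the bond change has come at the transition state, 9% (under 40% early, over 60% late), the transition state is early; the per cent of the stretch says where it lies on the way, which is another measure.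

The bond to read along the path is C8-N6: at 11% of the stretch of the path in which the bonds change, the electronic energy at B3LYP-D3(BJ)/def2-SVP in the gas phase is 3.9 kcal/mol above the minimum at the reactant end of the path, with C8-N6 at 2.52 Å (bond order 0.17).

How high is the barrier for closing C8-N6? The calculation gives a 3.9 kcal/mol barrier at B3LYP-D3(BJ)/def2-SVP in the gas phase, in electronic energy, above the minimum at the reactant end of the path. Beside it stands a 2.6 kcal/mol barrier at ωB97M-V/def2-TZVP//B3LYP-D3(BJ)/def2-SVP in the gas phase, in electronic energy, above the minimum at the reactant end of the path.

Where does C8-N6 reach the middle of its change? C8-N6 is half changed at 56% of the stretch of the path in which the bonds change. Along the path the bonds change in one stage.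

Now C8-N6 once more: at 97% of the stretch of the path in which the bonds change, the electronic energy at B3LYP-D3(BJ)/def2-SVP in the gas phase is 40.2 kcal/mol below the minimum at the reactant end of the path, with C8-N6 at 1.48 Å (bond order 1.11). At 97% of that stretch the path is not yet at its end: the energy there lies 14.8 kcal/mol above the minimum at the product end of the path. The step has a reaction energy of -55.0 kcal/mol at B3LYP-D3(BJ)/def2-SVP in the gas phase, in electronic energy, between the minima at the two ends of the path. This step's reaction energy is better taken from ωB97M-V/def2-TZVP, which on the same geometries gives -62.2 kcal/mol.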